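The forecaster's first thought on seeing these structures would go to the oxygen: `c1ccc([N+:7](=[CH2:4])[O-:9])cc1.Cl[C:2]#[CH:8]>>Cl[C:2]1=[CH:8][O:9][N:7](c2ccccc2)[CH2:4]1`. Before I follow that thought, I read the drawing myself. On the left, C4 is a methylene end joined by a double bond to N7. N7 carries the phenyl ring and the positive formal charge. O9 is joined to N7 and carries the negative formal charge. On the right, C2 carries the chlorine and C8 carries a hydrogen, and a triple bond joins them. The step drawn here, read from left to right, is a 1,3-dipolar cycloaddition of a nitrone to an alkyne. Partner A is `[CH2:4]=[N+:7]([O-:9])c1ccccc1`, which bears C4, N7 and O9, and partner B is `[CH:8]#[C:2]Cl`, which bears C2 and C8. Two bonds must form: C4-C2 and O9-C8. C4-N7 drops to a single bond. A ring of five atoms closes, made of C4, N7, O9, C8 and C2. In the product, C2 and C8 remain joined by a double bond, with O9 on C8 and C4 on C2. That much I can commit to from the drawing alone.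

Now I retell the forecast, one step at a time. The forecaster reasoned that O9 would be the more nucleophilic end of partner A. The forecaster argued that chlorine would withdraw from C2 and leave C8 as the more electrophilic alkyne carbon. The forecaster also thought that chlorine would resist bond formation at C2. So O9-C8 should be the shorter forming bond at the transition state, and C4-C2 should be the longer one.

Next comes the height of the barrier. The forecaster judged partner B to be a modest dipolarophile. The forecaster reasoned that the phenyl ring would make partner A slightly costlier to distort. The forecaster guessed its barrier from these two points, counting from the complex of the partners.

One question remains, the look of the saddle point. The forecaster pictured the alkyne beginning to bend and the nitrone beginning to pyramidalize. The forecaster concluded that the transition state would be central.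

I set that down and open the calculation. I take the geometry to begin with, one bond at a time. The optimised structure has C4-C2 measuring 2.21 Å at the transition state. The forecast of 2.30 Å for C4-C2 proved 0.09 Å too long, which counts as a hit. I go to the other new bond, and there I find O9-C8 measuring 2.22 Å. The forecast of 2.10 Å for O9-C8 proved 0.12 Å too short, which counts as a hit. For scale, I look at the finished ring, which has C4-C2 measuring 1.50 Å at the product end of the path and O9-C8 measuring 1.36 Å.

Now I turn to the energy. Unless something else is named, barriers are counted from the complex of the two partners and given in free energy (harmonic, 1 M), in the gas phase, at ωB97M-V/def2-TZVP//B3LYP-D3(BJ)/def2-SVP. What does it cost to bend the two molecules? The electronic distortion energy of partner A at B3LYP-D3(BJ)/def2-SVP in the gas phase, 7.9 kcal/mol, is smaller than that of partner B, 10.0 kcal/mol. Against that cost I write down an electronic interaction energy of -12.3 kcal/mol between the two distorted partners at the transition state at B3LYP-D3(BJ)/def2-SVP in the gas phase. The climb from the free molecules appears as a barrier that comes to 5.7 kcal/mol above the separated molecules, in electronic energy at B3LYP-D3(BJ)/def2-SVP in the gas phase. The number I came for is a barrier that comes to 19.3 kcal/mol above the complex of the two partners, in free energy (harmonic, 1 M) at ωB97M-V/def2-TZVP//B3LYP-D3(BJ)/def2-SVP in the gas phase. The blind forecast of 24.0 kcal/mol for the barrier in free energy (harmonic, 1 M) above the complex of the two partners at ωB97M-V/def2-TZVP//B3LYP-D3(BJ)/def2-SVP in the gas phase proved 4.7 kcal/mol too high. The step as a whole comes with a reaction energy of -45.3 kcal/mol between the minima at the two ends of the path, in free energy (harmonic, 1 M) at ωB97M-V/def2-TZVP//B3LYP-D3(BJ)/def2-SVP in the gas phase.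

The last question is how far the bonds have come at the saddle point. The bond orders are of Wiberg's kind, in the IAO basis and the charges are IAO charges, at B3LYP-D3(BJ)/def2-SVP. For the new bonds I read a bond order of 0.31 for C4-C2 at the transition state and a bond order of 0.26 for O9-C8. The bonds already present in the partners stand at a bond order of 1.39 for C4-N7, a bond order of 2.50 for C2-C8 and a bond order of 1.25 for N7-O9. Charge moves as well: partner A has given up 0.06 e of charge at the transition state, and partner B has taken up 0.06 e of charge at the transition state. Now I put the progress into figures. C4-C2 has covered 31% of the way to its product bond order at the transition state, and O9-C8 has covered 23% of the way to its product bond order. The two forming bonds have made 27% of their change in bond order on average. The blind forecast that the transition state would be central does not hold: the transition state is early.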